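`CC[C:8](CC#N)([CH2:9]C)[Se@:4](C)=[O:5]`

I start with what is drawn. C8 carries Se4, an ethyl group, a cyanomethyl group and C9. C9 is the methylene of a second ethyl group, and it bears H9. Se4 carries a methyl group and O5. The cyano group stands one carbon away from C8. So O5, Se4, C8, C9 and H9 are linked in one chain as drawn. I write the step out: `CC[C:8](CC#N)([CH2:9]C)[Se@:4](C)=[O:5]>>CC/[C:8](CC#N)=[CH:9]\C.C[Se:4][OH:5]`.

The step drawn here, read from left to right, is a selenoxide syn elimination.

Now the bonds. H9-O5 forms. H9-C9 breaks. C8-Se4 breaks. C9-C8 rises to a double bond. Se4-O5 drops to a single bond. That is one bond formed and two broken. At the transition state the reacting atoms form a ring of five atoms.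

How high is the climb? I take the forecaster's reasoning next. The forecaster judged the C8-Se4 bond weak on so substituted a carbon. It expected that bond to stretch readily. The forecaster thought the selenium-oxygen bond highly polarised. It reasoned that O5 would be a good internal base. The forecaster expected the trisubstituted alkene to steady the transition state. The cyano group should add only a mild inductive pull at C8. The forecaster concluded that these features would keep the barrier down. It assumed the selenoxide to be a high-energy species. It expected the step to release energy once the new oxygen-hydrogen bond and the alkene had formed.

Now I need a number. Unless something else is named, barriers are counted from the reactant at its lowest located minimum and given in electronic energy, in the gas phase, at ωB97M-V/def2-TZVP//B3LYP-D3(BJ)/def2-SVP. The calculation gives a 26.7 kcal/mol barrier at ωB97M-V/def2-TZVP//B3LYP-D3(BJ)/def2-SVP in the gas phase, in electronic energy, above the reactant at its lowest located minimum. The blind forecast of 18.0 kcal/mol for the barrier in electronic energy above the reactant at its lowest located minimum at ωB97M-V/def2-TZVP//B3LYP-D3(BJ)/def2-SVP in the gas phase turned out 8.7 kcal/mol too low.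

Next I keep the structures and change the level. One set of structures, the saddle point and the minima on both sides as optimised at B3LYP-D3(BJ)/def2-SVP, gives a barrier in electronic energy above the reactant at its lowest located minimum in the gas phase of 18.8 kcal/mol at B3LYP-D3(BJ)/def2-SVP, 20.0 kcal/mol at B3LYP/6-31G(d), 25.6 kcal/mol at M06-2X/6-31G(d), 26.4 kcal/mol at ωB97X-D/def2-TZVP and 26.7 kcal/mol at ωB97M-V/def2-TZVP. I set the levels one at a time against the one that made the geometries. In electronic energy in the gas phase, the change from B3LYP-D3(BJ)/def2-SVP to B3LYP/6-31G(d)//B3LYP-D3(BJ)/def2-SVP raises the barrier, counted from the reactant at its lowest located minimum, by 1.2 kcal/mol. Next, in electronic energy in the gas phase, the change from B3LYP-D3(BJ)/def2-SVP to M06-2X/6-31G(d)//B3LYP-D3(BJ)/def2-SVP raises the barrier, counted from the reactant at its lowest located minimum, by 6.8 kcal/mol. Then in electronic energy in the gas phase, the change from B3LYP-D3(BJ)/def2-SVP to ωB97X-D/def2-TZVP//B3LYP-D3(BJ)/def2-SVP raises the barrier, counted from the reactant at its lowest located minimum, by 7.6 kcal/mol.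

I turn to the medium now. At B3LYP-D3(BJ)/def2-SVP, in electronic energy, a conductor-like polarizable continuum model of acetonitrile in place of the gas phase moves the barrier, counted from the reactant at its lowest located minimum, by 0.8 kcal/mol: the two values count as about the same. Likewise, at B3LYP-D3(BJ)/def2-SVP, in electronic energy, the SMD (solvation model based on density) continuum model of acetonitrile in place of the gas phase moves the barrier, counted from the reactant at its lowest located minimum, by 0.5 kcal/mol: the two values count as about the same. Then at B3LYP-D3(BJ)/def2-SVP, in electronic energy, a conductor-like polarizable continuum model of toluene in place of the gas phase moves the barrier, counted from the reactant at its lowest located minimum, by 0.4 kcal/mol: the two values count as about the same. Finally, at B3LYP-D3(BJ)/def2-SVP, in electronic energy, the SMD (solvation model based on density) continuum model of toluene in place of the gas phase moves the barrier, counted from the reactant at its lowest located minimum, by 0.2 kcal/mol: the two values count as about the same.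

Where does the step lead? The step has a -7.2 kcal/mol reaction energy at ωB97M-V/def2-TZVP//B3LYP-D3(BJ)/def2-SVP in the gas phase, in electronic energy, between the minima at the two ends of the path. I also get a -9.9 kcal/mol reaction energy at B3LYP-D3(BJ)/def2-SVP in the gas phase, in electronic energy, between the minima at the two ends of the path. I note a 1.6 kcal/mol reaction energy at ωB97M-V/def2-TZVP//B3LYP-D3(BJ)/def2-SVP in the gas phase, in electronic energy, between the separate, relaxed molecules of the two sides. The blind forecast of -10.0 kcal/mol for the reaction energy in electronic energy between the separate, relaxed molecules of the two sides at ωB97M-V/def2-TZVP//B3LYP-D3(BJ)/def2-SVP in the gas phase turned out 11.6 kcal/mol too low.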